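A: We begin at the reactant end of the path, where every bond stands as drawn on the left of the scheme: `CC[CH:5]=[O+:8][BH-:7](C)C>>CC[CH2:5][O:8][B:7](C)C`.

B: Read me the left side, atom by atom.

A: B7 holds two methyl groups, the hydrogen H7 and the oxygen O8, and it bears the formal negative charge. O8 bears the formal positive charge and is double-bonded to C5. C5 holds one further hydrogen and an ethyl group.

B: And the right side?

A: Both formal charges are gone. B7 holds the two methyl groups and O8, three neighbours on boron. O8 is singly bonded to B7 and to C5. C5 now holds two hydrogens, one of them the former H7, along with the ethyl group. The ethyl group and the two methyl groups are drawn alike on both sides.

B: What name does the step go by?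

A: As drawn, from left to right, this step is a hydride shift from boron to carbon in the Lewis adduct of a borane and a carbonyl compound.

B: Then list the drawn changes for me.

A: H7-C5 forms and B7-H7 breaks. C5-O8 drops to a single bond. The drawing keeps B7-O8 as a single bond on both sides.

B: Which terms do we use for the numbers along the path?

A: The level is B3LYP-D3(BJ)/def2-SVP in the gas phase and the energies are given in electronic energy, unless something else is named; a barrier is counted from the minimum at the reactant end of the path. By bond order is meant the Wiberg bond order in the IAO basis, by charge the IAO charge.

B: Good. Take H7 and its two partners, B7 and C5, and give me a point on the path.

A: 1% into the stretch of the path in which the bonds change, the electronic energy at B3LYP-D3(BJ)/def2-SVP in the gas phase stands at 11.3 kcal/mol above the minimum at the reactant end of the path; H7-C5 is 2.13 Å long (bond order 0.04), B7-H7 is 1.23 Å long (0.88).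

B: How high is the barrier?

A: The calculation gives a barrier of 11.9 kcal/mol in electronic energy above the minimum at the reactant end of the path at B3LYP-D3(BJ)/def2-SVP in the gas phase. Beside it stands a barrier of 11.4 kcal/mol in electronic energy above the minimum at the reactant end of the path at ωB97M-V/def2-TZVP//B3LYP-D3(BJ)/def2-SVP in the gas phase.

B: Where does the transition state lie?

A: The transition state comes at 18% of the stretch of the path in which the bonds change. The path has a single stage.

B: How far have the forming and breaking bonds changed at the transition state?

A: The two forming and breaking bonds have made 12% of their change in bond order at the transition state, on average: by that measure (under 40% early, over 60% late) it is early; where it lies on the way, in per cent of the stretch, is another measure.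

B: Back to H7-C5 and B7-H7, then, at a second point.

A: 52% into the stretch of the path in which the bonds change, the electronic energy at B3LYP-D3(BJ)/def2-SVP in the gas phase stands at 1.1 kcal/mol above the minimum at the reactant end of the path; H7-C5 is 1.38 Å long (bond order 0.48), B7-H7 is 1.40 Å long (0.40). The point at 52% of that stretch is not the path's end: its energy stands 45.9 kcal/mol above the minimum at the product end of the path. The step comes with a reaction energy of -44.8 kcal/mol in electronic energy between the minima at the two ends of the path at B3LYP-D3(BJ)/def2-SVP in the gas phase.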